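`O=[C:6]=[CH2:8].CCO[CH:4]=[CH2:2]`

Which bonds have to be made, and which have to drop to a single bond, among the atoms C8, C2, C6 and C4 in `O=[C:6]=[CH2:8].CCO[CH:4]=[CH2:2]>>CCO[C@@H:4]1[C:6](=O)[CH2:8][CH2:2]1`?

The step drawn here, read from left to right, is a [2+2] cycloaddition of a ketene with an alkene to a cyclobutanone.

C8-C2 and C6-C4 are the two bonds that form, and no bond breaks outright. C8-C6 drops to a single bond, and so does C4-C2. The two molecules become one, and no atom leaves.

The ketene `[CH2:8]=[C:6]=O` is a chain of three heavy atoms: the oxygen atom, C6 and C8. C6 stands in the middle of that chain, doubly bonded to the oxygen atom on one side and to C8 on the other, and it carries no hydrogen. C8 is a methylene end with two hydrogens. The alkene is ethyl vinyl ether, `[CH2:2]=[CH:4]OCC`. Its double bond runs between C4 and C2. C2 is a methylene end with two hydrogens, while C4 carries one hydrogen and the ethoxy group, bound through the ether oxygen atom.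

The new bonds pair these atoms in one particular way: the methylene end C8 of the ketene joins the methylene end C2 of the alkene, and the middle carbon C6 joins C4, the carbon that bears the ethoxy group.

The product `CCO[C@H:4]1[CH2:2][CH2:8][C:6]1=O` has a new ring of four carbon atoms, running C4, C6, C8, C2. In that ring C6 is a ketone carbon, with the carbon-oxygen double bond as the one double bond left, C8 and C2 are methylene groups, and C4 bears the ethoxy group and one hydrogen and is a stereocentre, drawn in one configuration.

B3LYP-D3(BJ)/def2-SVP, gas phase, for energies, geometries and harmonic frequencies alike; in this class two molecules meet at the saddle point, and both barriers count from the separated molecules. Added here is the change in zero-point energy, the energy that a molecule's vibrations keep even at absolute zero. 32.4 kcal/mol in electronic energy, 34.7 kcal/mol with zero-point energy: a correction of +2.3 kcal/mol. Over 86 counted reactions of the class: a median of +1.4 kcal/mol, +0.9 kcal/mol to +1.9 kcal/mol for four in five. What to try on a further reaction of the class: add 1.4 kcal/mol, allow a margin of 0.5 kcal/mol; at least four cases in five stayed inside that. Here: 33.8 kcal/mol by the sum, 34.7 kcal/mol by the calculation: 0.9 kcal/mol apart, outside the margin.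

How often such an estimate holds was counted on some computed cases of the class; for further cases it may hold less often.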